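The azide `COC(=O)[N:5]=[N+:8]=[N-:6]` carries a methoxycarbonyl group on N5, one end of its chain of three nitrogens; N8, the central atom, has a formal positive charge, and N6, the other end, has a formal negative charge and bears no substituent. Its partner, `O=[N+]([O-])[CH:7]=[CH2:1]`, is nitroethene: C7 holds the nitro group and one hydrogen, and C1 is a methylene end. The product side shows `COC(=O)[N:5]1[N:8]=[N:6][CH2:1][C@@H:7]1[N+](=O)[O-]`. The step drawn here, read from left to right, is a 1,3-dipolar cycloaddition of an azide to an alkene. Two bonds form: N5-C7 joins the nitrogen bearing the methoxycarbonyl group to the carbon bearing the nitro group, and N6-C1 joins the unsubstituted terminal nitrogen to the methylene carbon. N5-N8 drops to a single bond, and C7-C1 drops to a single bond. The product contains a ring of five atoms, three nitrogens and two carbons, in the sequence N5, N8, N6, C1, C7, with a double bond between N8 and N6. C7 is now a stereocentre, drawn with one defined configuration. The formal charges on N8 and N6 are absent from the product. A reaction energy is the difference between the separate, relaxed molecules of the two sides; the two levels differ in how the energy is computed, not in the structures: the geometries are those of B3LYP-D3(BJ)/def2-SVP; electronic energies in the gas phase are used throughout. The reaction energy of this step is -29.7 kcal/mol at B3LYP-D3(BJ)/def2-SVP, -22.9 kcal/mol at B3LYP-D3(BJ)/def2-TZVP; that is a shift of +6.8 kcal/mol. Within the class, over 636 counted steps, the same change of level shifts the reaction energy by +6.8 kcal/mol in the median, by +6.1 kcal/mol to +8.1 kcal/mol in eight of ten; among those counted, this step lies inside that span. Given a further step of the class, the class's rule gives that step's reaction energy at B3LYP-D3(BJ)/def2-TZVP as the one at B3LYP-D3(BJ)/def2-SVP plus 6.8 kcal/mol, give or take 1.3 kcal/mol (how far that span reaches from its median); it is the shift's spread that the margin measures: how near either level comes to the true value is another matter. On this step -29.7 kcal/mol plus 6.8 kcal/mol gives -22.9 kcal/mol, which is the value computed at B3LYP-D3(BJ)/def2-TZVP to the tenth.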